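Start with what is drawn. In `[CH:6]#[N+:1][S-:7]`, C6 carries one hydrogen and is joined to N1, which has the formal positive charge, and N1 holds S7, which has the formal negative charge. In `C/[N:4]=[CH:2]/CC(F)F`, N4 bears a methyl group, and C2 carries one hydrogen and a difluoroethyl group. The step as drawn is `[CH:6]#[N+:1][S-:7].C/[N:4]=[CH:2]/CC(F)F>>C[N:4]1[S:7][N:1]=[CH:6][C@H:2]1CC(F)F`. C6-C2 forms, S7-N4 forms, C6-N1 drops to a double bond, and C2-N4 drops to a single bond. The product holds a five-membered ring. As drawn, from left to right, this step is a 1,3-dipolar cycloaddition of a nitrile sulfide to an imine. This way round is one of two ways in which these two partners could add; calculation alone does not settle which way such partners take in an experiment.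

How high is the barrier for this one saddle point? And how far does that number move when a chemist quotes another kind of energy, or another method on the same geometries?

To have a starting figure, note that energies are given in electronic energy at ωB97M-V/def2-TZVP//B3LYP-D3(BJ)/def2-SVP in the gas phase and a barrier is counted from the separated molecules, unless something else is named. The saddle point stands at a barrier that comes to 15.2 kcal/mol in electronic energy above the separated molecules at ωB97M-V/def2-TZVP//B3LYP-D3(BJ)/def2-SVP in the gas phase.

Now go through the kinds of energy. Zero-point energy comes in next, giving a barrier that comes to 16.6 kcal/mol in electronic energy with zero-point energy above the separated molecules at ωB97M-V/def2-TZVP//B3LYP-D3(BJ)/def2-SVP in the gas phase. Enthalpy is the next entry, with a barrier that comes to 15.7 kcal/mol in enthalpy above the separated molecules at ωB97M-V/def2-TZVP//B3LYP-D3(BJ)/def2-SVP in the gas phase. Free energy then gives a barrier that comes to 27.6 kcal/mol in free energy (harmonic, 1 atm) above the separated molecules at ωB97M-V/def2-TZVP//B3LYP-D3(BJ)/def2-SVP in the gas phase. A different handling of the soft vibrations gives a barrier that comes to 28.1 kcal/mol in free energy (low modes after Grimme, 1 atm) above the separated molecules at ωB97M-V/def2-TZVP//B3LYP-D3(BJ)/def2-SVP in the gas phase.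

One choice remains. The standard state of a free energy for dissolved molecules is the fixed concentration at which each species is counted. On that footing, the harmonic figure becomes a barrier that comes to 25.7 kcal/mol in free energy (harmonic, 1 M) above the separated molecules at ωB97M-V/def2-TZVP//B3LYP-D3(BJ)/def2-SVP in the gas phase. The figure with the other handling of the soft vibrations becomes a barrier that comes to 26.2 kcal/mol in free energy (low modes after Grimme, 1 M) above the separated molecules at ωB97M-V/def2-TZVP//B3LYP-D3(BJ)/def2-SVP in the gas phase.

Now keep the structures and change the method. With the saddle point and the minima on both sides kept as optimised at B3LYP-D3(BJ)/def2-SVP, the barrier in electronic energy above the separated molecules in the gas phase comes to 9.9 kcal/mol at B3LYP-D3(BJ)/def2-SVP, 12.2 kcal/mol at B3LYP-D3(BJ)/def2-TZVP, 9.1 kcal/mol at PBE0-D3(BJ)/def2-SVP, 16.6 kcal/mol at ωB97X-D/def2-TZVP and 15.2 kcal/mol at ωB97M-V/def2-TZVP. Taking the basis set alone, going from B3LYP-D3(BJ)/def2-SVP to B3LYP-D3(BJ)/def2-TZVP//B3LYP-D3(BJ)/def2-SVP, in electronic energy in the gas phase, raises the barrier, counted from the separated molecules, by 2.3 kcal/mol. Taking another functional on the same basis set, going from B3LYP-D3(BJ)/def2-SVP to PBE0-D3(BJ)/def2-SVP//B3LYP-D3(BJ)/def2-SVP, in electronic energy in the gas phase, moves the barrier, counted from the separated molecules, by 0.8 kcal/mol: the two values count as about the same. For the remaining comparison, going from B3LYP-D3(BJ)/def2-SVP to ωB97X-D/def2-TZVP//B3LYP-D3(BJ)/def2-SVP, in electronic energy in the gas phase, raises the barrier, counted from the separated molecules, by 6.7 kcal/mol.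

Where does the step lead? The ring closure shows a -27.0 kcal/mol reaction energy in electronic energy between the minima at the two ends of the path at B3LYP-D3(BJ)/def2-SVP in the gas phase. The same step shows a -37.2 kcal/mol reaction energy in electronic energy between the minima at the two ends of the path at ωB97M-V/def2-TZVP//B3LYP-D3(BJ)/def2-SVP in the gas phase.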